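`COc1cccc([C:2]2=[C:8](Cl)[CH2:1][C:6](=[O:4])[CH2:7]2)c1`

Start with the bonds C1-C6 and C7-C6, and read them in the reaction as drawn: `COc1cccc([C:2]2=[C:8](Cl)[CH2:1][C:6](=[O:4])[CH2:7]2)c1>>COc1cccc([C:2]([C:8](Cl)=[CH2:1])=[CH2:7])c1.[C-:6]#[O+:4]`. As drawn, from left to right, this step is a cheletropic loss of carbon monoxide from a cyclic ketone to a diene.

What is the reactant? You have a five-membered ring of C2, C8, C1, C6 and C7, and it is a ketone with its carbonyl carbon at C6 and O4 as the oxygen. What flanks that carbonyl carbon? C1 stands on one side and C7 on the other, and each is a methylene group. C8-C2 is the ring's carbon-carbon double bond, and neither of its atoms is bonded to C6. What does that double bond carry? C8 bears a chlorine atom, and C2 bears a benzene ring with a methoxy group meta to the ring's bond to C2.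

What has to happen at these atoms? C1-C6 breaks and C7-C6 breaks, and C6 and O4 leave the ring as one molecule of carbon monoxide. C6-O4, a double bond in the ketone, is drawn there as a triple bond, with a formal negative charge on C6 and a formal positive charge on O4. And what becomes of the two methylene carbons? Each has lost its bond to C6, and you will find no bond between atoms that were apart in the reactant. C1-C8 rises to a double bond, C2-C7 rises to a double bond, and C8-C2 drops to a single bond. The product is an open-chain diene with methylene ends at C1 and C7, chlorine on C8 and the methoxyphenyl group on C2.

Electronic energies in the gas phase, barriers from the reactant at its lowest located minimum; both levels on geometries from B3LYP-D3(BJ)/def2-SVP. 56.9 kcal/mol at B3LYP-D3(BJ)/def2-SVP, 52.9 kcal/mol at B3LYP-D3(BJ)/def2-TZVP: this step's barrier moves by -4.0 kcal/mol between the two. For that change the class's median is -3.5 kcal/mol over 378 steps computed alike; eight of ten lie between -4.0 kcal/mol and -2.7 kcal/mol; this step lies at the lower edge of that span. Add the class's median to a barrier at B3LYP-D3(BJ)/def2-SVP: in eight of ten or more of these steps the sum lay within 0.8 kcal/mol of the barrier at B3LYP-D3(BJ)/def2-TZVP; on a next step of the class allow for as much. For this step too the sum came within the allowance: 53.4 kcal/mol, 0.5 kcal/mol from its barrier at B3LYP-D3(BJ)/def2-TZVP.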